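What has to be known at the outset is where the frontier orbitals of the two molecules lie. Partner A is `[CH:8]#[C:2]Cc1ccc(Br)cc1`, which bears C2 and C8, and partner B is `C[S:5][OH:6]`, which bears S5, O6 and H6. For partner A the calculation places the HOMO of partner A at -6.6 eV at B3LYP-D3(BJ)/def2-SVP and the LUMO of partner A at -0.7 eV at B3LYP-D3(BJ)/def2-SVP. Partner B has the HOMO of partner B at -6.1 eV at B3LYP-D3(BJ)/def2-SVP and the LUMO of partner B at -0.1 eV at B3LYP-D3(BJ)/def2-SVP. Which pairing of a filled with an empty orbital lies closer? Here, the gap from the HOMO of partner A to the LUMO of partner B at B3LYP-D3(BJ)/def2-SVP, 6.6 eV, is larger than the gap from the HOMO of partner B to the LUMO of partner A at B3LYP-D3(BJ)/def2-SVP, 5.4 eV. Orbital energies alone say nothing yet about what the atoms do, so the drawn step has to be read.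

The reaction is `Brc1ccc(C[C:2]#[CH:8])cc1.C[S:5][OH:6]>>C[S@@:5]([C:2](Cc1ccc(Br)cc1)=[CH2:8])=[O:6]`. As drawn, from left to right, this step is a syn addition of a sulfenic acid to an alkyne over five centres, giving the vinyl sulfoxide.

In the drawing, the terminal carbon C8 carries one hydrogen, and C2 carries the methylene group joined to the bromophenyl ring. S5 carries a methyl group and O6, and O6 carries H6. C8-H6 and C2-S5 form, and O6-H6 breaks, so H6 passes from O6 to C8, and S5 becomes bonded to C2. Three things remain open. How long are these bonds at the saddle point? How far has each come? Do the two bonds to H6 move in step?

The optimised saddle point has lengths of 1.45 Å for C8-H6 and 2.37 Å for C2-S5 and 1.16 Å for O6-H6 at the transition state. It also has a single imaginary frequency of 831i cm-1. What moves in that mode? C8-H6 makes up 55% of the stretching of the three forming and breaking bonds in the imaginary mode, and O6-H6 makes up 44% of the stretching of the three forming and breaking bonds in the imaginary mode. As for the remaining bond, C2-S5 makes up 1% of the stretching of the three forming and breaking bonds in the imaginary mode.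

Progress needs a yardstick: charges are IAO charges and bond orders are Wiberg bond orders in the IAO basis, at B3LYP-D3(BJ)/def2-SVP. C8-H6 has made 37% of its change in bond order at the transition state, and O6-H6 has made 38% of its change in bond order. For the carbon-sulfur bond, C2-S5 has made 46% of its change in bond order. Along the path O6-H6 and C8-H6 change together, and at the transition state, O6-H6 and C8-H6 are about equally far along. Along the path the bonds change in one stage. On average the three forming and breaking bonds stand at 41% of their change in bond order at the transition state, and this is a central transition state.

Does charge really run from partner B to partner A? In the calculation, partner B has given up 0.16 e of charge at the transition state, and partner A has taken up 0.16 e of charge at the transition state. The atom to check is S5, with a charge of 0.32 e on S5 at the reactant end of the path and a charge of 0.61 e on S5 at the transition state.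

What remains is the height of the climb and the end of the step. Unless something else is named, an energy here is an electronic energy at ωB97M-V/def2-TZVP on geometries from B3LYP-D3(BJ)/def2-SVP in the gas phase, and a barrier is counted from the complex of the two partners. The calculation gives a barrier of 18.8 kcal/mol at ωB97M-V/def2-TZVP//B3LYP-D3(BJ)/def2-SVP in the gas phase, in electronic energy, above the complex of the two partners. The step closes with a -23.5 kcal/mol reaction energy at ωB97M-V/def2-TZVP//B3LYP-D3(BJ)/def2-SVP in the gas phase, in electronic energy, between the minima at the two ends of the path.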